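Look at what the forecaster had in front of it: the isocyanide `[C-:9]#[N+:1][c:7]1ccccc1OC`, the product `COc1ccccc1C#N`, the level, the medium and the two bonds that change. It had no number from the calculation, which puts you in the same position now.

Read the drawing as it did. C7 is a ring carbon bonded to N1, N1 is triply bonded to C9, and the methoxy group stands on the neighbouring ring carbon. In the product, C7 is bonded to C9, and C9 is triply bonded to N1. So C7-C9 forms, C7-N1 breaks, and the ring travels from one end of the triply bonded unit to the other.

What did the forecaster make of that? It pictured C7 bridging N1 and C9 in a roughly triangular transition state. The forecaster reasoned that the barrier should come from this bridged passage, with C7 partly bonded to both ends and the triple bond disturbed. The forecaster thought the ring would ease the bridging compared with an alkyl group, and that the methoxy group would add a little donation. The forecaster expected C7-C9 to stay slightly longer than C7-N1, since the migrating group should still lean toward the nitrogen. The forecaster concluded that both bonds would stand about midway, and it judged the transition state central.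

Now to the calculation, and to the shape of the path. The path has a single stage. The saddle point has a single imaginary frequency of 406i cm-1. Which bond carries that motion? Of the stretching of the two forming and breaking bonds in the imaginary mode, C7-N1 makes up 88%. The other share completes the account: of the stretching of the two forming and breaking bonds in the imaginary mode, C7-C9 makes up 12%.

How high is the climb? One convention comes ahead of any energy: the level is ωB97M-V/def2-TZVP//B3LYP-D3(BJ)/def2-SVP in the gas phase and the energies are given in electronic energy, unless something else is named; a barrier is counted from the minimum at the reactant end of the path. For this shift the calculation gives a 36.6 kcal/mol barrier in electronic energy above the minimum at the reactant end of the path at ωB97M-V/def2-TZVP//B3LYP-D3(BJ)/def2-SVP in the gas phase. The blind forecast of 36.0 kcal/mol for the barrier in electronic energy above the minimum at the reactant end of the path at ωB97M-V/def2-TZVP//B3LYP-D3(BJ)/def2-SVP in the gas phase was 0.6 kcal/mol too low, which counts as a hit. Across the whole step you then have a -21.3 kcal/mol reaction energy in electronic energy between the minima at the two ends of the path at ωB97M-V/def2-TZVP//B3LYP-D3(BJ)/def2-SVP in the gas phase.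

Take the breaking bond next. The optimised geometry starts with C7-N1 at 1.38 Å at the reactant end of the path. Next comes C7-N1 at 1.82 Å at the transition state. The forecast of 1.80 Å for C7-N1 was 0.02 Å too short, which counts as a hit. For the forming bond you have C7-C9 at 1.43 Å at the product end of the path and C7-C9 at 1.62 Å at the transition state. The forecast of 1.90 Å for C7-C9 was 0.28 Å too long.

One more convention: by bond order is meant the Wiberg bond order in the IAO basis, by charge the IAO charge, at B3LYP-D3(BJ)/def2-SVP. What do the atoms carry? The migrating carbon goes from C7 with a charge of 0.02 e at the reactant end of the path to C7 with a charge of 0.04 e at the transition state. The nitrogen goes from N1 with a charge of -0.10 e at the reactant end of the path to N1 with a charge of -0.18 e at the transition state. The terminal carbon goes from C9 with a charge of -0.09 e at the reactant end of the path to C9 with a charge of -0.06 e at the transition state.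

How far have the bonds come? The saddle point carries a bond order of 0.72 for C7-C9 and a bond order of 0.42 for C7-N1. C7-C9 has covered 65% of the way to its product bond order, and C7-N1 has covered 62% of the way to its product bond order. On average the two forming and breaking bonds stand at 63% of their change in bond order. As for the look of the saddle point, the blind forecast that the transition state would be central does not hold: the transition state is late.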